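In `C[CH:6]=[C:3]=O` C6 carries a methyl group and a hydrogen, and a double bond joins it to C3, the central carbon of this ketene, which also bears a doubly bonded oxygen. In `CC(F)=[C:9]=[O:1]` C9 is the central carbon: the carbon next to it carries a methyl group and a fluorine, and the oxygen on C9 is O1. The reaction as drawn is `C[CH:6]=[C:3]=O.CC(F)=[C:9]=[O:1]>>C/C(F)=[C:9]1/[C@H:6](C)[C:3](=O)[O:1]1`.

Which bonds have to change? C6 of the fluorine-free ketene meets C9 of the fluorinated ketene, and C3 meets O1. Two bonds form, C6-C9 and C3-O1. Each ketene enters with a different double bond: the fluorine-free partner with its carbon-carbon double bond, C6-C3, and the fluorinated partner with its carbon-oxygen double bond, C9-O1.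

What does the product look like? It holds a four-membered ring, with the atoms in the drawn order C9, C6, C3, O1. O1 now links C3 and C9, and C3 keeps its own doubly bonded oxygen outside the ring, so the ring is a lactone. C9 keeps its double bond to the carbon bearing the methyl group and the fluorine, and that double bond now stands outside the ring. C6 carries its methyl group and its hydrogen as before, and with C3 and C9 as its ring neighbours it is a stereocentre in the product.

How high is the barrier of this step?

Energies are electronic, at B3LYP-D3(BJ)/def2-SVP; the barrier is counted from the complex of the two partners; each number in a solvent rests on single points at the gas-phase geometries and is set against the gas phase; 0.5 kcal/mol or less counts as about the same. The calculation finds for this step a barrier of 8.9 kcal/mol in the gas phase. In the conductor-like model acetonitrile lowers the barrier by 5.9 kcal/mol and toluene lowers it by 3.1 kcal/mol. In SMD acetonitrile lowers the barrier by 5.4 kcal/mol and toluene lowers it by 2.2 kcal/mol. For toluene SMD leaves the barrier 0.9 kcal/mol above the conductor-like model's, the larger of the two gaps between the models.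

What then of the atoms at which the bonds change?

By charge is meant the IAO charge. The labelled atoms are C6 and C3 of the fluorine-free ketene and C9 and O1 of the fluorinated ketene, with C3 and C9 the two central ketene carbons; at them C6-C9 and C3-O1 form, and C6-C3 and C9-O1 each drop to a single bond. The labelled atoms bear about as much charge, whatever its sign, at the transition state as at the reactant end of the path. Of every 100 steps computed alike whose labelled atoms bear about as much charge, signs aside, at the transition state, acetonitrile in the conductor-like model lowers the barrier in 51, leaves it about the same in 33 and raises it in 16: this step is one of the 51 with the lower barrier; in SMD acetonitrile lowers this step's barrier.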